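As drawn, `COC(=O)c1ccc(/[CH:4]=[CH:9]\[CH2:1][O:2][CH:8]=[CH2:3])cc1` is an allyl vinyl ether. O2 links the methylene carbon C1 to the vinyl carbon C8, whose partner C3 is a terminal methylene end. On the allyl side C1 is bonded to C9, and C9 is joined by a cis double bond to C4. C4 carries the benzene ring, which bears a methyl ester group opposite to it. To reach `COC(=O)c1ccc([C@H:4]([CH2:3][CH:8]=[O:2])[CH:9]=[CH2:1])cc1`, C3-C4 forms and O2-C1 breaks. C8-O2 rises to a double bond, as does C1-C9, whereas C3-C8 drops to a single bond, as does C9-C4. The reacting atoms form a ring of six atoms at the transition state, in a chair shape.

The forecaster reasoned that the aryl ring on C4 could delocalise the character that develops there, and it reasoned that this should ease the climb somewhat. The forecaster argued that the cis alkene would push the aryl group into a pseudo-axial place of the chair, so the barrier was expected to stay near the usual values for this rearrangement. For the reaction energy, the forecaster thought that the new carbonyl group should make the step clearly exothermic. It reasoned that the reactant would give up the conjugation between ring and alkene, so the release of energy should be trimmed.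

For the energies a convention is needed: the level is ωB97M-V/def2-TZVP//B3LYP-D3(BJ)/def2-SVP in the gas phase and the energies are given in electronic energy, unless something else is named; a barrier is counted from the reactant at its lowest located minimum. The calculation finds a 36.1 kcal/mol barrier in electronic energy above the reactant at its lowest located minimum at ωB97M-V/def2-TZVP//B3LYP-D3(BJ)/def2-SVP in the gas phase. On this height, the blind forecast of 29.0 kcal/mol for the barrier in electronic energy above the reactant at its lowest located minimum at ωB97M-V/def2-TZVP//B3LYP-D3(BJ)/def2-SVP in the gas phase lies 7.1 kcal/mol under the calculated value. The blind forecast of -15.0 kcal/mol for the reaction energy in electronic energy between the separate, relaxed molecules of the two sides at ωB97M-V/def2-TZVP//B3LYP-D3(BJ)/def2-SVP in the gas phase lies 0.7 kcal/mol over the calculated value and counts as a hit.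

The same saddle point carries further numbers. With vibrations included, going from electronic energy to electronic energy with zero-point energy at B3LYP-D3(BJ)/def2-SVP in the gas phase lowers the barrier, counted from the reactant at its lowest located minimum, by 1.9 kcal/mol. For the thermal step beyond that, going from electronic energy to enthalpy at B3LYP-D3(BJ)/def2-SVP in the gas phase lowers the barrier, counted from the reactant at its lowest located minimum, by 2.1 kcal/mol. The free energy of activation is the difference in free energy between the saddle point and the reactant, with the entropy of both included at a stated temperature and standard state. In the harmonic treatment the result is a 35.0 kcal/mol barrier in free energy (harmonic, 1 atm) above the reactant at its lowest located minimum at ωB97M-V/def2-TZVP//B3LYP-D3(BJ)/def2-SVP in the gas phase. Treating the low modes separately yields a 34.7 kcal/mol barrier in free energy (low modes after Grimme, 1 atm) above the reactant at its lowest located minimum at ωB97M-V/def2-TZVP//B3LYP-D3(BJ)/def2-SVP in the gas phase. At the other standard state the computed value is a 34.7 kcal/mol barrier in free energy (low modes after Grimme, 1 M) above the reactant at its lowest located minimum at ωB97M-V/def2-TZVP//B3LYP-D3(BJ)/def2-SVP in the gas phase.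

The starting point of the count is a separate matter. Following the path back from the saddle point ends in a minimum of its own, and from there the climb comes out as a 34.0 kcal/mol barrier in electronic energy above the minimum at the reactant end of the path at ωB97M-V/def2-TZVP//B3LYP-D3(BJ)/def2-SVP in the gas phase.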